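When people quote "the barrier" of this reaction, which number do they mean?

Let us start with what has to happen in `CC(=O)O/[CH:4]=[CH:9]/[CH:8]=[CH2:2].CO/[CH:5]=[CH:6]/C#N>>CO[C@@H:5]1[CH2:2][CH:8]=[CH:9][C@H:4](OC(C)=O)[C@H:6]1C#N`. C2-C5 forms, joining the methylene end of the first molecule to the carbon that carries the methoxy group. C4-C6 forms, joining the carbon that carries the ester oxygen to the carbon that carries the cyano group. C2-C8 drops to a single bond, C9-C4 drops to a single bond and C5-C6 drops to a single bond, while C8-C9 rises to a double bond. Walk round the atoms and you have a carbon ring of six: C2, C8, C9, C4, C6, C5. The step drawn here, read from left to right, is a Diels-Alder reaction. The saddle point between the two ends is exo, with the cyano group as the reference group, and its reacting atoms form a ring of six atoms.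

So there is one saddle point, and several questions about it. How high does it lie? From what is that height counted? How much of the number belongs to the method used for the energy, on unchanged structures? And what does a surrounding medium do to it?

To answer in numbers we need a convention: unless the sentence names something else, read every energy as electronic energy at ωB97M-V/def2-TZVP on geometries from B3LYP-D3(BJ)/def2-SVP in the gas phase and every barrier as measured from the separated molecules. Under it, the calculation arrives at a barrier that comes to 25.3 kcal/mol in electronic energy above the separated molecules at ωB97M-V/def2-TZVP//B3LYP-D3(BJ)/def2-SVP in the gas phase.

Now the zero. Two molecules far apart are one possible starting point; the complex that they form, the minimum at the reactant end of the path, is another. The second starting point yields a barrier that comes to 27.1 kcal/mol in electronic energy above the complex of the two partners at ωB97M-V/def2-TZVP//B3LYP-D3(BJ)/def2-SVP in the gas phase. The level used for the geometries has a gap of its own between these two zeros. Counted from the complex of the two partners the barrier in electronic energy at B3LYP-D3(BJ)/def2-SVP in the gas phase is 4.0 kcal/mol higher than counted from the separated molecules. Keep basis-set superposition in mind: with a double-zeta basis, partners that sit close use each other's basis functions, so the complex and the saddle point both come out a few kcal/mol too low relative to the separated molecules.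

Then the level of theory. Keep the structures fixed and change only the method for the energy. One set of structures, the saddle point and the minima on both sides as optimised at B3LYP-D3(BJ)/def2-SVP, gives a barrier in electronic energy above the separated molecules in the gas phase of 19.2 kcal/mol at B3LYP-D3(BJ)/def2-SVP, 31.1 kcal/mol at B3LYP/6-31G(d), 23.6 kcal/mol at B3LYP-D3(BJ)/def2-TZVP, 26.9 kcal/mol at ωB97X-D/def2-TZVP and 25.3 kcal/mol at ωB97M-V/def2-TZVP. Each of these can be set against the geometry's own level, one at a time. Going from B3LYP-D3(BJ)/def2-SVP to B3LYP-D3(BJ)/def2-TZVP//B3LYP-D3(BJ)/def2-SVP, in electronic energy in the gas phase, raises the barrier, counted from the separated molecules, by 4.4 kcal/mol. Starting again from that same reference, going from B3LYP-D3(BJ)/def2-SVP to ωB97X-D/def2-TZVP//B3LYP-D3(BJ)/def2-SVP, in electronic energy in the gas phase, raises the barrier, counted from the separated molecules, by 7.7 kcal/mol. And once more from there, going from B3LYP-D3(BJ)/def2-SVP to B3LYP/6-31G(d)//B3LYP-D3(BJ)/def2-SVP, in electronic energy in the gas phase, raises the barrier, counted from the separated molecules, by 11.9 kcal/mol.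

Last comes the surrounding medium, in four settings. Of these, going from the gas phase to a conductor-like polarizable continuum model of acetonitrile at B3LYP-D3(BJ)/def2-SVP, in electronic energy, raises the barrier, counted from the separated molecules, by 2.8 kcal/mol, while going from the gas phase to the SMD (solvation model based on density) continuum model of acetonitrile at B3LYP-D3(BJ)/def2-SVP, in electronic energy, raises the barrier, counted from the separated molecules, by 2.3 kcal/mol. Then going from the gas phase to a conductor-like polarizable continuum model of toluene at B3LYP-D3(BJ)/def2-SVP, in electronic energy, raises the barrier, counted from the separated molecules, by 1.5 kcal/mol, and going from the gas phase to the SMD (solvation model based on density) continuum model of toluene at B3LYP-D3(BJ)/def2-SVP, in electronic energy, raises the barrier, counted from the separated molecules, by 1.7 kcal/mol.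

Where does the step lead? The path ends with a -24.9 kcal/mol reaction energy in electronic energy between the minima at the two ends of the path at B3LYP-D3(BJ)/def2-SVP in the gas phase. The step also has a -31.0 kcal/mol reaction energy in electronic energy between the minima at the two ends of the path at ωB97M-V/def2-TZVP//B3LYP-D3(BJ)/def2-SVP in the gas phase.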